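`O=[C:2]1[CH2:8][C@:9](c2ccccc2)(c2ccccc2F)[O:4]1`

Your question: what happens to the barrier of this carbon dioxide loss when a cyanomethyl group on C9 takes the place of the 2-fluorophenyl group?

Start with what the drawings show. The two reactants are `O=[C:2]1[CH2:8][C@:9](c2ccccc2)(c2ccccc2F)[O:4]1` and `N#CC[C@:9]1(c2ccccc2)[CH2:8][C:2](=O)[O:4]1`. Each is drawn as a four-membered ring that holds one ring oxygen and a carbonyl group. Going round the ring, C2 is the carbonyl carbon, C8 is a methylene, C9 is the quaternary carbon, and O4 closes the ring back to C2. C9 bears a phenyl group in both reactants. Its second group is the one that varies: a 2-fluorophenyl group in one member, a cyanomethyl group in the other. Now read the reaction of the 2-fluorophenyl member, `O=[C:2]1[CH2:8][C@:9](c2ccccc2)(c2ccccc2F)[O:4]1>>O=[C:2]=[O:4].Fc1ccccc1[C:9](c1ccccc1)=[CH2:8]`. C8-C2 breaks and C9-O4 breaks. C2 and O4 leave as carbon dioxide, and C8 and C9 remain as the alkene. The cyanomethyl member gives `C=C(CC#N)c1ccccc1` in the same way. The varied group sits directly on an atom that loses a bond.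

The forecaster reasoned from these structures that the step would put a good share of positive charge on C9. It reasoned that anything able to stabilize that charge would lower the barrier. The forecaster thought that two aryl rings on C9 could delocalize the charge by conjugation. It expected the cyano group to pull electron density from C9 through the methylene and to offer no conjugative help. The forecaster concluded that the 2-fluorophenyl member would have the lower barrier. It also guessed how wide the gap between the two barriers would be.

Unless something else is named, an energy here is an electronic energy at ωB97M-V/def2-TZVP on geometries from B3LYP-D3(BJ)/def2-SVP in the gas phase, and a barrier is counted from the reactant at its lowest located minimum. The blind forecast that the 2-fluorophenyl member would have the lower barrier holds: the barrier in electronic energy above the reactant at its lowest located minimum at ωB97M-V/def2-TZVP//B3LYP-D3(BJ)/def2-SVP in the gas phase for the 2-fluorophenyl member, 36.8 kcal/mol, is lower than that for the cyanomethyl member, 40.3 kcal/mol. On the size of the difference, the blind forecast of 4.0 kcal/mol for the gap by which the 2-fluorophenyl member would lie below the other, both barriers taken in electronic energy above the reactant at its lowest located minimum at ωB97M-V/def2-TZVP//B3LYP-D3(BJ)/def2-SVP in the gas phase, came out 0.5 kcal/mol too large, which counts as a hit. The barrier in electronic energy above the reactant at its lowest located minimum at ωB97M-V/def2-TZVP//B3LYP-D3(BJ)/def2-SVP in the gas phase of the cyanomethyl member lies 3.5 kcal/mol above that of the 2-fluorophenyl member.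

Now to the transition state of each member. Bond orders are Wiberg bond orders in the IAO basis and charges are IAO charges, at B3LYP-D3(BJ)/def2-SVP. The varied group stands on C9. The bonds to ask about are C9-O4 and then C8-C2. Take the two members one at a time. At the transition state of the 2-fluorophenyl member, C9-O4 is further along than C8-C2. At the transition state of the cyanomethyl member, C8-C2 is less advanced than C9-O4.

The atom carrying the varied group comes next, and there the calculation has 0.22 e on C9 at the transition state of the 2-fluorophenyl member beside 0.24 e on C9 at the transition state of the cyanomethyl member. Then come the two breaking bonds and the other ring atoms. The two members are about the same in the share of its change in bond order that C8-C2 has made, the share of its change in bond order that C9-O4 has made, the charge on C8, the charge on O4 and the charge on C2, all at the transition state. What about the position along the path? The transition state is central in both members.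

Where does the step end? The reaction energy in electronic energy between the separate, relaxed molecules of the two sides at ωB97M-V/def2-TZVP//B3LYP-D3(BJ)/def2-SVP in the gas phase for the 2-fluorophenyl member, -9.2 kcal/mol, is lower than that for the cyanomethyl member, -7.8 kcal/mol.

One further pair of barriers remains to set beside the first. The barrier in electronic energy above the reactant at its lowest located minimum at B3LYP-D3(BJ)/def2-SVP in the gas phase for the 2-fluorophenyl member, 29.7 kcal/mol, is lower than that for the cyanomethyl member, 33.1 kcal/mol.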